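Student: How do I follow this nitrone and this alkene from the two molecules to the ring, bond by bond?

Tutor: Let us start with the bonds that have to be made in `CC[N+:5](=[CH2:4])[O-:3].CCC/[CH:8]=[CH:7]/C>>CCC[C@H:8]1[CH2:4][N:5](CC)[O:3][C@@H:7]1C`. Two new bonds form, C4-C8 and O3-C7. Nothing is cut outright: C4-N5 drops to a single bond, and C8-C7 drops to a single bond.

Now read the two partners slowly. In `CC[N+:5](=[CH2:4])[O-:3]` the nitrogen N5 carries the ethyl group and a formal positive charge. It is double-bonded to the methylene end C4, and it also holds O3, which carries a formal negative charge. So the two outer atoms of this three-atom chain are C4 and O3. In `CCC/[CH:8]=[CH:7]/C` the double bond runs between C7 and C8, with a methyl group on C7 and a propyl group on C8. Each outer atom of the chain joins one carbon of that double bond: C4 goes to C8, and O3 goes to C7. That gives `CCC[C@H:8]1[CH2:4][N:5](CC)[O:3][C@@H:7]1C`, which holds a ring of five atoms, running C4, N5, O3, C7, C8 and back to C4. Both formal charges are gone from the drawing, and N5 still bears its ethyl group.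

As drawn, from left to right, this step is a 1,3-dipolar cycloaddition of a nitrone to an alkene.

The rest needs the calculation, and two conventions come with it. Unless something else is named, an energy here is an electronic energy at B3LYP-D3(BJ)/def2-SVP in the gas phase and a barrier is counted from the complex of the two partners. Bond orders are Wiberg bond orders in the IAO basis. The path has a single stage. The path followed here runs through the exo transition state.

Keep your eye on two pairs of atoms: C4 and C8 make one new bond, O3 and C7 the other. In the calculation, at 1% of the stretch of the path in which the bonds change, the electronic energy at B3LYP-D3(BJ)/def2-SVP in the gas phase is 4.6 kcal/mol above the complex of the two partners, with C4-C8 at 2.76 Å (bond order 0.05), O3-C7 at 2.60 Å (0.05).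

Where does the transition state lie? The transition state comes at 49% of the stretch of the path in which the bonds change.

How high is that transition state? The climb comes out as a barrier of 14.2 kcal/mol at B3LYP-D3(BJ)/def2-SVP in the gas phase, in electronic energy, above the complex of the two partners, with a barrier of 18.0 kcal/mol at ωB97M-V/def2-TZVP//B3LYP-D3(BJ)/def2-SVP in the gas phase, in electronic energy, above the complex of the two partners beside it.

How far have the two forming bonds come at that point? At the transition state the two forming bonds stand, on average, at 38% of their change in bond order; under 40% counts as early and over 60% as late, so it is early; the per cent of the stretch measures something else, the place on the way.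

Now look again at the pairs C4-C8 and O3-C7: at 75% of the stretch of the path in which the bonds change, the electronic energy at B3LYP-D3(BJ)/def2-SVP in the gas phase is 3.2 kcal/mol above the complex of the two partners, with C4-C8 at 1.79 Å (bond order 0.80), O3-C7 at 1.91 Å (0.63). The point at 75% of that stretch is not the path's end: its energy stands 27.6 kcal/mol above the minimum at the product end of the path. The step as a whole has a -24.4 kcal/mol reaction energy at B3LYP-D3(BJ)/def2-SVP in the gas phase, in electronic energy, between the minima at the two ends of the path.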